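Problem. Take the rearrangement `C/[N:3]=[N:2]/[CH:7](O)[C:9](N)=O>>C[N:3](/[N:2]=[CH:7]/O)[C:9](N)=O`. How high is the barrier, and is the transition state early, central or late? On the convention in which the answer is wanted: the level is B3LYP-D3/TZVP in the gas phase and the energies are given in electronic energy, unless something else is named; a barrier is counted from the reactant as the data set optimised it on its own. The energies are the RGD1 data set's own, at B3LYP-D3/TZVP; the set assigned the saddle point to this reaction with a trained classifier and reports no path followed from it at a DFT level; bond orders and charges are ours, at B3LYP-D3(BJ)/def2-SVP on the data set's geometries. The data set lists this step in the opposite direction: the side told here as the reactant is the one that it lists as the product, and the barrier told here is counted from the data set's own energies of the saddle point and of that side.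

I read the reactant. C7 is a carbon with one hydrogen and a hydroxyl group. It is bonded to N2 on one side and to the amide carbon C9 on the other. N2 is double bonded to N3, and N3 carries a methyl group. C9 holds its carbonyl oxygen and an amino group.

Now the product. C9 sits on N3, with its oxygen and its amino group unchanged. N3 keeps its methyl group. N2 is single bonded to N3 and double bonded to C7. C7 keeps its hydrogen and its hydroxyl group.

So I list the changes. C9-C7 breaks. N3-C9 forms. N3-N2 drops to a single bond. C7-N2 rises to a double bond. That is four bonds, and nothing else is touched. The whole amide group goes from a carbon to the nitrogen two atoms further on.

Which atoms take part? C9, C7, N2 and N3. C9 has to be in reach of both C7 and N3, so the reacting atoms close a ring of four.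

What does the saddle point look like? I ask for the distances around C9. The calculation gives C9-C7 at 1.98 Å and N3-C9 at 1.59 Å at the transition state.

How much bonding does C9 hold on each side there? I need a definition: bond orders are Wiberg bond orders in the IAO basis and charges are IAO charges, at B3LYP-D3(BJ)/def2-SVP on the data set's geometries. The calculation gives C9-C7 with a bond order of 0.43 at the transition state and N3-C9 with a bond order of 0.74. The two bonds of the backbone come out as N3-N2 with a bond order of 1.53 and C7-N2 with a bond order of 1.20.

How far has each of the two bonds at C9 changed? On the shares: C9-C7 stands at 52% of its change in bond order, and N3-C9 stands at 65% of its change in bond order. On their mean: the two forming and breaking bonds have made 59% of their change in bond order on average. What kind of transition state is that? By the calculation, this is a central transition state.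

Does the migrating carbon carry charge at the saddle point? The calculation gives C9 with a charge of 0.41 e at the transition state, with N3 with a charge of 0.03 e and C7 with a charge of 0.07 e.

Now the height. What does a four-membered ring with a carbon-carbon bond breaking cost? The calculation gives a barrier in electronic energy at B3LYP-D3/TZVP in the gas phase (above the reactant as the data set optimised it on its own) that comes to 58.0 kcal/mol.

Where does the product stand against the reactant? The calculation gives a reaction energy in electronic energy at B3LYP-D3/TZVP in the gas phase (between the molecules of the two sides, each as the data set optimised it on its own) that comes to -10.9 kcal/mol. And the way back? For it the calculation gives a 68.9 kcal/mol reverse barrier in electronic energy at B3LYP-D3/TZVP in the gas phase (above the product as the data set optimised it on its own).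

Answer: a barrier of 58.0 kcal/mol in electronic energy at B3LYP-D3/TZVP in the gas phase (above the reactant as the data set optimised it on its own); a central transition state.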